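`COC(OC)[c:8]1[n:4][s:7][c:3](=O)[o:5]1`

Nothing here goes on trust, so start with the drawing. The five-membered ring runs through C8, N4, S7, C3 and O5. C8 carries a dimethoxymethyl group and is joined to N4 and O5. C3 carries a carbonyl oxygen and is joined to S7 and O5. The reaction as drawn is `COC(OC)[c:8]1[n:4][s:7][c:3](=O)[o:5]1>>COC(OC)[C:8]#[N+:4][S-:7].O=[C:3]=[O:5]`. The step drawn here, read from left to right, is a loss of carbon dioxide from a 1,3,4-oxathiazol-2-one to a nitrile sulfide. The two bonds that break are C8-O5 and S7-C3.

What would one expect from these structures alone? The forecaster reasoned that no outside partner would take part. The forecaster argued that the very stable carbon dioxide would be set against the cost of the high-energy nitrile sulfide. The barrier was guessed from the heating that such a ring splitting should need. The forecaster reasoned that S7-C3 would change before C8-O5. S7-C3 should be long and weak, with a soft sulfur on a carbon already bearing two oxygens. C8-O5 should be the strong bond, conjugated with the ring nitrogen. The forecaster expected a reaction roughly balanced in energy, and it reasoned that the transition state should be central. The forecaster pictured one stage, with no intermediate along the way.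

Does any of that stand up? Energies come first, and they need a convention. Unless something else is named, an energy here is an electronic energy at B3LYP-D3(BJ)/def2-SVP in the gas phase, and a barrier is counted from the minimum at the reactant end of the path. Bonds need one as well. By bond order is meant the Wiberg bond order in the IAO basis, by charge the IAO charge.

How long are C8-O5 and S7-C3 once the energy nears its peak? 50% into the stretch of the path in which the bonds change, the electronic energy at B3LYP-D3(BJ)/def2-SVP in the gas phase stands at 35.1 kcal/mol above the minimum at the reactant end of the path; C8-O5 is 2.00 Å long (bond order 0.30), S7-C3 is 2.26 Å long (0.49). Where, then, is the saddle point itself? The transition state comes at 52% of the stretch of the path in which the bonds change. The blind forecast that the transition state would be central does not hold: judged by how far the bond changes have come at the transition state, 64% on average (under 40% early, over 60% late), the transition state is late; the per cent of the stretch says where it lies on the way, which is another measure.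

How high is that saddle point? The calculation gives a barrier in electronic energy above the minimum at the reactant end of the path at ωB97M-V/def2-TZVP//B3LYP-D3(BJ)/def2-SVP in the gas phase that comes to 42.4 kcal/mol. The path itself has a barrier in electronic energy above the minimum at the reactant end of the path at B3LYP-D3(BJ)/def2-SVP in the gas phase that comes to 35.2 kcal/mol. The blind forecast of 33.0 kcal/mol for the barrier in electronic energy above the minimum at the reactant end of the path at B3LYP-D3(BJ)/def2-SVP in the gas phase lies 2.2 kcal/mol under the calculated value.

Which of the two breaking bonds has come the greater distance at the saddle point? C8-O5 is further along than S7-C3 at the transition state. Does that settle the sequence of S7-C3 and C8-O5? The blind forecast that S7-C3 would change before C8-O5 along the path has the numbers leaning against it: they put C8-O5 ahead, though not by enough on every measure for a firm call. Does the path split into stages along the way? The forecast that the path would run in one stage holds: along the path the bonds change in one stage.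

What remains of C8-O5 and S7-C3 beyond the saddle point? 74% into the stretch of the path in which the bonds change, the electronic energy at B3LYP-D3(BJ)/def2-SVP in the gas phase stands at 30.0 kcal/mol above the minimum at the reactant end of the path; C8-O5 is 2.24 Å long (bond order 0.09), S7-C3 is 2.48 Å long (0.25). At 74% of that stretch the path is not yet at its end: the energy there lies 20.2 kcal/mol above the minimum at the product end of the path. The step has a 9.8 kcal/mol reaction energy in electronic energy between the minima at the two ends of the path at B3LYP-D3(BJ)/def2-SVP in the gas phase. At this level and between these minima, the step is more uphill than the rough balance in energy that the forecaster expected.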